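The bonds at stake stand in the drawing `Fc1ccccc1C[C:4]#[CH:2].Cl[B:9](Cl)[Cl:3]>>Fc1ccccc1C/[C:4](=[CH:2]/[B:9](Cl)Cl)[Cl:3]`: C2-B9 and C4-Cl3 have to form, and B9-Cl3 has to break. As drawn, from left to right, this step is a haloboration of an alkyne, boron and the halogen adding to one side over four centres. One saddle point lies between the two ends of this path, and a sceptic asks what "the barrier" of that saddle point refers to. What has to be known before its height means anything? Which kind of energy is quoted, counted from where, with which method and in which medium?

Those choices come first. Unless the sentence names something else, read every energy as electronic energy at ωB97M-V/def2-TZVP on geometries from B3LYP-D3(BJ)/def2-SVP in the gas phase and every barrier as measured from the complex of the two partners. With that settled, the calculation gives a 16.8 kcal/mol barrier at ωB97M-V/def2-TZVP//B3LYP-D3(BJ)/def2-SVP in the gas phase, in electronic energy, above the complex of the two partners.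

What do the vibrations of the structures add to that number? Counting the zero-point term brings a 16.6 kcal/mol barrier at ωB97M-V/def2-TZVP//B3LYP-D3(BJ)/def2-SVP in the gas phase, in electronic energy with zero-point energy, above the complex of the two partners. The next kind of energy, enthalpy, gives a 15.6 kcal/mol barrier at ωB97M-V/def2-TZVP//B3LYP-D3(BJ)/def2-SVP in the gas phase, in enthalpy, above the complex of the two partners. Free energy comes next, with every vibration treated as harmonic, and there the calculation has an 18.2 kcal/mol barrier at ωB97M-V/def2-TZVP//B3LYP-D3(BJ)/def2-SVP in the gas phase, in free energy (harmonic, 1 atm), above the complex of the two partners. What do the soft vibrations do? Treating the low modes after Grimme yields a 17.6 kcal/mol barrier at ωB97M-V/def2-TZVP//B3LYP-D3(BJ)/def2-SVP in the gas phase, in free energy (low modes after Grimme, 1 atm), above the complex of the two partners.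

One question on the reference remains. For a dissolved species, the standard state is the fixed reference concentration at which its free energy is quoted. On that reference the harmonic treatment gives an 18.2 kcal/mol barrier at ωB97M-V/def2-TZVP//B3LYP-D3(BJ)/def2-SVP in the gas phase, in free energy (harmonic, 1 M), above the complex of the two partners. The low-mode treatment there gives a 17.6 kcal/mol barrier at ωB97M-V/def2-TZVP//B3LYP-D3(BJ)/def2-SVP in the gas phase, in free energy (low modes after Grimme, 1 M), above the complex of the two partners.

Do the same structures give one barrier at other levels? One set of structures, the saddle point and the minima on both sides as optimised at B3LYP-D3(BJ)/def2-SVP, gives a barrier in electronic energy above the complex of the two partners in the gas phase of 15.2 kcal/mol at B3LYP-D3(BJ)/def2-SVP, 19.2 kcal/mol at M06-2X/6-311+G(d,p), 19.8 kcal/mol at M06-2X/def2-TZVP, 11.2 kcal/mol at PBE0-D3(BJ)/def2-SVP and 16.8 kcal/mol at ωB97M-V/def2-TZVP. How far does each of the others sit from the geometry's own level? In electronic energy in the gas phase, the change from B3LYP-D3(BJ)/def2-SVP to M06-2X/6-311+G(d,p)//B3LYP-D3(BJ)/def2-SVP raises the barrier, counted from the complex of the two partners, by 4.0 kcal/mol. Next, in electronic energy in the gas phase, the change from B3LYP-D3(BJ)/def2-SVP to M06-2X/def2-TZVP//B3LYP-D3(BJ)/def2-SVP raises the barrier, counted from the complex of the two partners, by 4.6 kcal/mol. Finally, in electronic energy in the gas phase, the change from B3LYP-D3(BJ)/def2-SVP to PBE0-D3(BJ)/def2-SVP//B3LYP-D3(BJ)/def2-SVP lowers the barrier, counted from the complex of the two partners, by 4.0 kcal/mol.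

What remains is the surrounding medium. Two solvents, each with two continuum models, answer that. Going from the gas phase to a conductor-like polarizable continuum model of toluene at B3LYP-D3(BJ)/def2-SVP, in electronic energy, lowers the barrier, counted from the complex of the two partners, by 3.1 kcal/mol. Beside it, going from the gas phase to the SMD (solvation model based on density) continuum model of toluene at B3LYP-D3(BJ)/def2-SVP, in electronic energy, lowers the barrier, counted from the complex of the two partners, by 3.8 kcal/mol. In the other solvent, going from the gas phase to a conductor-like polarizable continuum model of acetonitrile at B3LYP-D3(BJ)/def2-SVP, in electronic energy, lowers the barrier, counted from the complex of the two partners, by 5.9 kcal/mol. With the second model of that solvent, going from the gas phase to the SMD (solvation model based on density) continuum model of acetonitrile at B3LYP-D3(BJ)/def2-SVP, in electronic energy, lowers the barrier, counted from the complex of the two partners, by 6.8 kcal/mol.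

Where does the step lead? The step has a reaction energy of -17.2 kcal/mol at B3LYP-D3(BJ)/def2-SVP in the gas phase, in electronic energy, between the minima at the two ends of the path. The step shows a reaction energy of -15.6 kcal/mol at ωB97M-V/def2-TZVP//B3LYP-D3(BJ)/def2-SVP in the gas phase, in electronic energy, between the minima at the two ends of the path.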